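A: Start with the triene `C=C/[C:7](c1ccoc1)=[CH:5]\[CH:1]=[CH:6]/[CH3:8]`. C8 is a methyl group at one end of the chain, and H8 is one of its hydrogens. At the other end, C7 carries two groups: a furan ring and a vinyl group.

B: Which atoms could receive H8?

A: There are two candidates. The first path is `C=C/[C:7](c1ccoc1)=[CH:5]\[CH:1]=[CH:6]/[CH3:8]>>C=C[C@@H:7](c1ccoc1)/[CH:5]=[CH:1]\[CH:6]=[CH2:8]`, the one-five hydrogen shift to Z-alkene. In it, H8-C8 breaks and H8-C7 forms. C7 ends up saturated, bearing the former H8, the furan ring, the vinyl group and a new diene chain.

B: And the second candidate?

A: The second path is `c1cc(/[C:7]([CH:9]=[CH2:11])=[CH:5]/[CH:1]=[CH:6]\[CH3:8])co1>>c1cc([C:7](=[CH:9]/[CH3:11])/[CH:5]=[CH:1]\[CH:6]=[CH2:8])co1`, the one-seven hydrogen shift to EZ-alkenes. The labels now also name the vinyl group: C9 is joined to C7, and C11 is its methylene end. H8-C8 breaks here too, and H8-C11 forms. C7 keeps three neighbours, and C7-C9 rises to a double bond while C9-C11 drops to a single bond.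

B: What do the two drawings share along the chain?

A: In both, C8-C6 and C1-C5 rise to double bonds, and C6-C1 and C5-C7 drop to single bonds. The bonds of the furan ring are drawn alike on both sides.

B: What would one expect from these structures alone?

A: The forecaster reasoned that saturating C7 would pull the furan ring out of conjugation with the remaining chain. It argued that the one-five transition state would lose much of the delocalization of the reactant. It thought that C7 would also have to pyramidalize against its two unsaturated substituents, and it expected a penalty from the tighter cyclic geometry. In the one-seven path, C7 should stay trigonal and the furan ring should stay conjugated with the chain. The forecaster assumed that a flexible chain would reach the twisted shape needed for the hydrogen to pass from one face to the other. It judged that the furan ring would stay out of the hydrogen's way. The forecaster expected that the one-seven hydrogen shift to EZ-alkenes path would have the lower barrier. It also guessed a size for the gap. Unless something else is named, barriers are counted from the reactant at its lowest located minimum and given in electronic energy, in the gas phase, at ωB97M-V/def2-TZVP//B3LYP-D3(BJ)/def2-SVP. As to the order of the two barriers, the blind forecast that the one-seven hydrogen shift to EZ-alkenes path would have the lower barrier holds: the barrier in electronic energy above the reactant at its lowest located minimum at ωB97M-V/def2-TZVP//B3LYP-D3(BJ)/def2-SVP in the gas phase on the one-five hydrogen shift to Z-alkene path, 42.8 kcal/mol, is higher than that on the one-seven hydrogen shift to EZ-alkenes path, 27.9 kcal/mol. The blind forecast of 7.0 kcal/mol for the gap by which the one-seven hydrogen shift to EZ-alkenes path would lie below the other, both barriers taken in electronic energy above the reactant at its lowest located minimum at ωB97M-V/def2-TZVP//B3LYP-D3(BJ)/def2-SVP in the gas phase, came out 7.9 kcal/mol too small.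

B: Where does that leave the two paths?

A: The one-seven hydrogen shift to EZ-alkenes path is favoured over the one-five hydrogen shift to Z-alkene path, of the paths computed. In the calculation, the barrier in electronic energy above the reactant at its lowest located minimum at ωB97M-V/def2-TZVP//B3LYP-D3(BJ)/def2-SVP in the gas phase of the one-seven hydrogen shift to EZ-alkenes path lies 14.9 kcal/mol below that of the one-five hydrogen shift to Z-alkene path.

B: How far has the hydrogen come at each saddle point?

A: Bond orders are Wiberg bond orders in the IAO basis, at B3LYP-D3(BJ)/def2-SVP. H8-C7 stands at 48% of its change in bond order at the transition state of the one-five hydrogen shift to Z-alkene path. Turning to the other path, H8-C11 stands at 48% of its change in bond order at the transition state of the one-seven hydrogen shift to EZ-alkenes path. For the two bonds to the migrating hydrogen on that path, at the transition state of the one-seven hydrogen shift to EZ-alkenes path, H8-C8 and H8-C11 are about equally far along.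

B: And where does each saddle point stand along its path?

A: The transition state is central in both paths.

B: What about the bond changes taken as a whole?

A: The two paths are about the same in the mean share of their change in bond order that the two forming and breaking bonds have made, the share of its change in bond order that H8-C8 has made and the synchronicity, all at the transition state.

B: Then look at the end points. What separates the two drawn products?

A: C7 is the place to look: it is saturated in one product and trigonal in the other. The reaction energy in electronic energy between the reactant and the product, each at its lowest located minimum at ωB97M-V/def2-TZVP//B3LYP-D3(BJ)/def2-SVP in the gas phase on the one-five hydrogen shift to Z-alkene path, 7.5 kcal/mol, is higher than that on the one-seven hydrogen shift to EZ-alkenes path, -0.5 kcal/mol.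

B: And the barriers at the level of the geometries?

A: The barrier in electronic energy above the reactant at its lowest located minimum at B3LYP-D3(BJ)/def2-SVP in the gas phase on the one-seven hydrogen shift to EZ-alkenes path, 21.8 kcal/mol, is lower than that on the one-five hydrogen shift to Z-alkene path, 41.2 kcal/mol.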